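`Br[c:3]1[cH:7][cH:8]o[cH:9]1.O=C[CH:6]=[CH2:2]`

Bonds to be made: C8-C2 forms and C9-C6 forms. I see nothing that breaks outright. The rest is a shuffle of double bonds. C8-C7 drops to a single bond. C3-C9 drops to a single bond. C2-C6 drops to a single bond. C7-C3 rises to a double bond.

Now the molecules. The diene is `Br[c:3]1[cH:7][cH:8]o[cH:9]1`, a five-membered ring holding one oxygen, with bromine on C3. Its ends, C8 and C9, both sit next to that oxygen. The other reactant is `[CH2:2]=[CH:6]C=O`, with the aldehyde group on C6 and a methylene end at C2. I join them and get `O=C[C@@H:6]1[CH2:2][C@H:8]2[CH:7]=[C:3](Br)[C@@H:9]1O2`, a bicycle with the oxygen as bridge. C9 is the neighbour of the brominated C3, and it bonds to the carbon that bears the aldehyde group.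

At the saddle point the reacting atoms form a ring of six atoms. The approach is exo, and the aldehyde partner is s-cis.

How high is the barrier? And how far does that number depend on the level that evaluates it? I fix the convention before any energy: energies are given in electronic energy at B3LYP-D3(BJ)/def2-SVP in the gas phase, unless something else is named, and a barrier is counted from the separated molecules. The saddle point and the minima on both sides were optimised there. Every other level is a single point on those structures.

I take the shifts before the barriers, one level after another. I begin with the level that has the same functional name, where going from B3LYP-D3(BJ)/def2-SVP to B3LYP/6-31G(d)//B3LYP-D3(BJ)/def2-SVP, in electronic energy in the gas phase, raises the barrier, counted from the separated molecules, by 7.2 kcal/mol (this shift includes the effect of dropping the dispersion correction). Next, going from B3LYP-D3(BJ)/def2-SVP to M06-2X/6-31G(d)//B3LYP-D3(BJ)/def2-SVP, in electronic energy in the gas phase, moves the barrier, counted from the separated molecules, by 0.6 kcal/mol, which counts as about the same. Then the third level, where going from B3LYP-D3(BJ)/def2-SVP to ωB97X-D/def2-SVP//B3LYP-D3(BJ)/def2-SVP, in electronic energy in the gas phase, raises the barrier, counted from the separated molecules, by 2.5 kcal/mol.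

What are the barriers themselves? In the calculation, keeping the structures of the saddle point and of the minima on both sides as B3LYP-D3(BJ)/def2-SVP gave them, the barrier in electronic energy above the separated molecules in the gas phase is 14.4 kcal/mol at B3LYP-D3(BJ)/def2-SVP, 21.6 kcal/mol at B3LYP/6-31G(d), 15.0 kcal/mol at M06-2X/6-31G(d) and 16.9 kcal/mol at ωB97X-D/def2-SVP.

What does the reaction energy look like across these levels? I start at the geometry's own level and find a -10.9 kcal/mol reaction energy in electronic energy between the separate, relaxed molecules of the two sides at B3LYP-D3(BJ)/def2-SVP in the gas phase. The next level yields a -5.3 kcal/mol reaction energy in electronic energy between the separate, relaxed molecules of the two sides at B3LYP/6-31G(d)//B3LYP-D3(BJ)/def2-SVP in the gas phase. After it comes a -17.1 kcal/mol reaction energy in electronic energy between the separate, relaxed molecules of the two sides at M06-2X/6-31G(d)//B3LYP-D3(BJ)/def2-SVP in the gas phase. The list closes with a -16.6 kcal/mol reaction energy in electronic energy between the separate, relaxed molecules of the two sides at ωB97X-D/def2-SVP//B3LYP-D3(BJ)/def2-SVP in the gas phase.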